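How high is the barrier of this step, and how far does the answer depend on the way it is computed? Let us start from the drawing: `CCCC1([S@H+:8][SiH2-:5])CC1>>CCCC1([S:8][SiH3:5])CC1`. Look first at what sits on the reacting atoms. S8 carries a formal positive charge and three substituents: H8, Si5 and a carbon of a three-membered carbon ring, and that ring carbon also bears an unbranched propyl chain. Si5 carries a formal negative charge and, beside S8, two hydrogens. The step drawn here, read from left to right, is a shift of a hydrogen from sulfur to silicon in the Lewis adduct of a silylene with a single thiol molecule, the second half of the insertion into the S-H bond, computed in the gas phase. Two bonds change as drawn: the S8-H8 bond breaks, and the Si5-H8 bond forms in the same step. In the product `CCCC1([S:8][SiH3:5])CC1`, Si5 bears three hydrogens, S8 bears Si5 and the ring carbon, and both atoms are neutral. Barriers from the reactant at its lowest located minimum, in electronic energy, in the gas phase, on geometries optimised at B3LYP-D3(BJ)/def2-SVP. Between B3LYP-D3(BJ)/def2-SVP and ωB97M-V/def2-TZVP this step's barrier moves by +5.1 kcal/mol: from 15.2 kcal/mol to 20.3 kcal/mol. Computed alike, 141 steps of its class show a median move of +3.7 kcal/mol; eight of ten moves range from +2.9 kcal/mol to +4.8 kcal/mol: this step lies over the upper end of that span. The barrier at ωB97M-V/def2-TZVP of a next step computed alike is estimated by its barrier at B3LYP-D3(BJ)/def2-SVP with the class's median added, give or take 1.1 kcal/mol: no fewer than eight of ten counted steps lay within the allowance. Left as it stands, this step's 15.2 kcal/mol at B3LYP-D3(BJ)/def2-SVP lies 5.1 kcal/mol from its barrier at ωB97M-V/def2-TZVP; counting the median in, the sum is 18.9 kcal/mol, the distance 1.4 kcal/mol: outside the allowance. This step is itself among the 141 steps counted.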